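Student: What happens to the atoms in `C[N:2](C)[C:8][CH3:7]>>C[N:2](C)[CH:8]=[CH2:7]`, and how high is the barrier?

Tutor: Start with the bonds: H7-C8 forms and H7-C7 breaks. As drawn, from left to right, this step is a 1,2-shift of hydrogen in a singlet carbene. Now look at what surrounds those atoms in `[CH3:7][C:8][N:2](C)C`. C8 is the carbene carbon, bonded to C7 and to N2, and N2 bears two methyl groups. C7 is a methyl carbon, holding H7 and two other hydrogens. In the product `[CH2:7]=[CH:8][N:2](C)C`, C7-C8 rises to a double bond, and N2 keeps its two methyl groups.

That leaves several open questions. How stretched are the two bonds to H7 at the saddle point? How far has each one come? What do the neighbouring bonds look like there? And where does the step end?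

Take the geometry to begin with. The optimised saddle point has lengths of 1.30 Å for H7-C8 and 1.35 Å for H7-C7 at the transition state, with a single imaginary frequency of 1481i cm-1. The two ends of the path give H7-C7 at 1.11 Å at the reactant end of the path and H7-C8 at 1.10 Å at the product end of the path. Which bond carries the motion of that imaginary mode? Of the stretching of the two forming and breaking bonds in the imaginary mode, H7-C7 makes up 64%.

To say how far each bond has come, we need a measure: bond orders are Wiberg bond orders in the IAO basis and charges are IAO charges, at B3LYP-D3(BJ)/def2-SVP. The saddle point has a bond order of 0.48 for H7-C8 at the transition state and a bond order of 0.44 for H7-C7. H7-C8 stands at 51% of its change in bond order, and H7-C7 stands at 54% of its change in bond order. The saddle point is central. The neighbouring bonds at this point show a bond order of 1.46 for C7-C8 at the transition state and a bond order of 1.33 for C8-N2.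

What about the charge on the travelling hydrogen? H7 carries a charge of 0.16 e on H7 at the reactant end of the path and a charge of 0.22 e on H7 at the transition state. The carbon it leaves, C7, carries a charge of -0.41 e on C7 at the reactant end of the path and a charge of -0.35 e on C7 at the transition state.

Now for the energies. Note that unless something else is named, an energy here is a free energy (low modes after Grimme, 1 atm) at PBE0-D3(BJ)/def2-TZVP on geometries from B3LYP-D3(BJ)/def2-SVP in the gas phase, and a barrier is counted from the minimum at the reactant end of the path. The path runs in one stage. The calculation gives a 27.3 kcal/mol barrier in free energy (low modes after Grimme, 1 atm) above the minimum at the reactant end of the path at PBE0-D3(BJ)/def2-TZVP//B3LYP-D3(BJ)/def2-SVP in the gas phase. The step ends with a reaction energy of -31.6 kcal/mol in free energy (low modes after Grimme, 1 atm) between the minima at the two ends of the path at PBE0-D3(BJ)/def2-TZVP//B3LYP-D3(BJ)/def2-SVP in the gas phase.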